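The forecaster could see the two structures, the bonds that change, the level and the medium. It could see no energy, no length and no bond order from the calculation. The drawing it worked from is `C[C:7]#[N+:6][O-:1].CC[C:3]#[C:4]C>>CC[c:3]1[c:7](C)[n:6][o:1][c:4]1C`. As drawn, from left to right, this step is a 1,3-dipolar cycloaddition of a nitrile oxide to an alkyne. Partner A is `C[C:7]#[N+:6][O-:1]`, which bears O1, N6 and C7, and partner B is `C[C:4]#[C:3]CC`, which bears C3 and C4. Read the drawing atom by atom. In partner A, C7 carries a methyl group and is bonded to N6, and N6 is bonded to O1. In partner B the triple bond joins C3 and C4, with an ethyl group on C3 and a methyl group on C4. Two new bonds form, C7-C3 and O1-C4, and a ring of five atoms closes. All three substituents are plain alkyl groups.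

From these structures alone, the forecaster reasoned that closing the ring would make the step strongly downhill. It reasoned that the transition state should sit early with both new bonds still long. The alkyl groups should give the alkyne no electronic activation. The forecaster thought this would push the barrier up. The incoming dipole would also have to approach between two alkyl groups at some added cost. The forecaster mistook C7 for the more nucleophilic end of the dipole, which in a nitrile oxide is the oxygen. It expected C3 to take up developing positive character a little better than C4. The forecaster concluded that C7-C3 should be the shorter of the two new bonds at the transition state.

Now to the computed transition state. The first question is the distance between the two carbons that must join. The optimised structure has a C7-C3 distance of 2.24 Å at the transition state. The forecast of 2.22 Å for C7-C3 proved 0.02 Å too short, which counts as a hit. Next comes the oxygen end of partner A, where the calculation has an O1-C4 distance of 2.36 Å. The forecast of 2.40 Å for O1-C4 proved 0.04 Å too long, which counts as a hit. For scale, the closed ring has a C7-C3 distance of 1.44 Å at the product end of the path and an O1-C4 distance of 1.35 Å.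

Distances are one measure of a bond; a bond order is another. Here the bond orders are of Wiberg's kind, in the IAO basis and the charges are IAO charges, at B3LYP-D3(BJ)/def2-SVP. The two new bonds appear as C7-C3 with a bond order of 0.26 at the transition state and O1-C4 with a bond order of 0.18. The bonds that the partners bring along stand as N6-O1 with a bond order of 1.40, C7-N6 with a bond order of 2.13 and C3-C4 with a bond order of 2.53. How far along the road from the partners to the ring is that? C7-C3 stands at 22% of its change in bond order, and O1-C4 stands at 16% of its change in bond order. The two forming bonds have made 19% of their change in bond order on average. The blind forecast that the transition state would be early holds: this is an early transition state. The remaining structural question is how the path runs. Along the path the bonds change in one stage.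

That leaves the energies. Unless the sentence names something else, read every energy as electronic energy at ωB97M-V/def2-TZVP on geometries from B3LYP-D3(BJ)/def2-SVP in the gas phase and every barrier as measured from the separated molecules. From the two partners to the ring, the calculation has a -82.9 kcal/mol reaction energy at ωB97M-V/def2-TZVP//B3LYP-D3(BJ)/def2-SVP in the gas phase, in electronic energy, between the separate, relaxed molecules of the two sides. Before the climb, a look at the frontier orbitals of the two partners. Partner A has the HOMO of partner A at -6.8 eV at B3LYP-D3(BJ)/def2-SVP and the LUMO of partner A at 0.8 eV at B3LYP-D3(BJ)/def2-SVP. Partner B has the HOMO of partner B at -6.7 eV at B3LYP-D3(BJ)/def2-SVP and the LUMO of partner B at 1.2 eV at B3LYP-D3(BJ)/def2-SVP. The gap from the HOMO of partner B to the LUMO of partner A at B3LYP-D3(BJ)/def2-SVP, 7.5 eV, is smaller than the gap from the HOMO of partner A to the LUMO of partner B at B3LYP-D3(BJ)/def2-SVP, 8.1 eV.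

The climb can be split into what it costs to reshape each partner and what the reshaped partners give back to each other. The electronic distortion energy of partner B at B3LYP-D3(BJ)/def2-SVP in the gas phase, 7.9 kcal/mol, is smaller than that of partner A, 17.7 kcal/mol. The 17.7 kcal/mol of electronic energy to distort partner A, the 7.9 kcal/mol of electronic energy to distort partner B and the electronic interaction energy of -12.5 kcal/mol between them add up to the barrier of 13.1 kcal/mol in electronic energy above the separated molecules at B3LYP-D3(BJ)/def2-SVP in the gas phase. The final figure for the climb is a barrier of 17.1 kcal/mol at ωB97M-V/def2-TZVP//B3LYP-D3(BJ)/def2-SVP in the gas phase, in electronic energy, above the separated molecules. The blind forecast of 14.0 kcal/mol for the barrier in electronic energy above the separated molecules at ωB97M-V/def2-TZVP//B3LYP-D3(BJ)/def2-SVP in the gas phase proved 3.1 kcal/mol too low.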